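`C#C[NH:7][O:4][CH3:5]`

Look at the bonds that have to change. C5-N7 forms, and C5-O4 breaks. That is the whole list, so a methyl group leaves one atom and lands on its neighbour. Here is the step with its labels: `C#C[NH:7][O:4][CH3:5]>>C#C[N@H+:7]([O-:4])[CH3:5]`.

What do you read off the reactant `C#C[NH:7][O:4][CH3:5]`? N7 carries an ethynyl group, one hydrogen and O4, and O4 carries the methyl carbon C5. And the product `C#C[N@@H+:7]([CH3:5])[O-:4]`? N7 now holds four substituents and a formal positive charge, while O4 keeps N7 as its only neighbour and bears a formal negative charge. The link between N7 and O4 is drawn single on both sides, and the ethynyl group is drawn the same on both sides.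

Now the questions for today. How high is the saddle point that the methyl group has to cross? How does that number look when other levels are applied to the same structures? And how do the two end points compare in energy?

You need a convention in place at this point: energies are given in electronic energy at B3LYP-D3(BJ)/def2-SVP in the gas phase, unless something else is named, and a barrier is counted from the minimum at the reactant end of the path. The saddle point and both minima were optimised at B3LYP-D3(BJ)/def2-SVP, and every other level is a single point on those structures.

Take the barriers one level after another: on the geometries optimised at B3LYP-D3(BJ)/def2-SVP, the saddle point's and those of the minima on both sides, the barrier in electronic energy above the minimum at the reactant end of the path in the gas phase comes to 81.7 kcal/mol at B3LYP-D3(BJ)/def2-SVP, 82.3 kcal/mol at B3LYP/def2-SVP, 81.4 kcal/mol at M06-2X/def2-TZVP and 79.4 kcal/mol at ωB97M-V/def2-TZVP.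

What about the two ends of the path? At the geometry's own level you find a reaction energy in electronic energy between the minima at the two ends of the path at B3LYP-D3(BJ)/def2-SVP in the gas phase that comes to 32.1 kcal/mol. Leaving out the dispersion term, you get a reaction energy in electronic energy between the minima at the two ends of the path at B3LYP/def2-SVP//B3LYP-D3(BJ)/def2-SVP in the gas phase that comes to 33.0 kcal/mol. The next level yields a reaction energy in electronic energy between the minima at the two ends of the path at M06-2X/def2-TZVP//B3LYP-D3(BJ)/def2-SVP in the gas phase that comes to 26.3 kcal/mol. The remaining level returns a reaction energy in electronic energy between the minima at the two ends of the path at ωB97M-V/def2-TZVP//B3LYP-D3(BJ)/def2-SVP in the gas phase that comes to 26.3 kcal/mol.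

Now turn to the shifts of the barrier, in the same order. What does the dispersion term do? The answer: at B3LYP-D3(BJ)/def2-SVP, in electronic energy, the D3(BJ) dispersion term moves the barrier, counted from the minimum at the reactant end of the path, by 0.6 kcal/mol, which counts as about the same. And the two single-point levels? For one of them, going from B3LYP-D3(BJ)/def2-SVP to M06-2X/def2-TZVP//B3LYP-D3(BJ)/def2-SVP, in electronic energy in the gas phase, moves the barrier, counted from the minimum at the reactant end of the path, by 0.2 kcal/mol, which counts as about the same. For the other, going from B3LYP-D3(BJ)/def2-SVP to ωB97M-V/def2-TZVP//B3LYP-D3(BJ)/def2-SVP, in electronic energy in the gas phase, lowers the barrier, counted from the minimum at the reactant end of the path, by 2.3 kcal/mol.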